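Which bonds change when diazomethane meets this alkyne ester, and what barrier does the step have?

Start with the groups at the reacting atoms in `[CH2:3]=[N+:4]=[N-:5].COC(=O)C[C:8]#[CH:6]>>COC(=O)C[C:8]1=[CH:6][CH2:3][N:4]=[N:5]1`. As drawn, from left to right, this step is a 1,3-dipolar cycloaddition of a diazo compound to an alkyne. Diazomethane is a chain of three atoms: C3 is a methylene end with two hydrogens, N4 in the middle carries a formal positive charge, and the end atom N5 carries a formal negative charge. The alkyne is a methyl ester. Its C6 bears a single hydrogen and is triply bonded to C8, and C8 bears a methylene group that links it to the ester carbonyl carbon. The ester group therefore stands one carbon away from C8. Two bonds form: C3-C6 joins the methylene end to the hydrogen-bearing alkyne carbon, and N5-C8 joins the end nitrogen to the alkyne carbon with the side chain. C3-N4 drops to a single bond, and C6-C8 drops to a double bond. The product is a ring of five atoms with no formal charges, and C3 stands in it as a methylene carbon between N4 and C6.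

Every structure stays as optimised in the gas phase; a solvent model changes the energy alone; one level serves throughout, B3LYP-D3(BJ)/def2-SVP, and the energies are electronic; the zero of every barrier is the separated molecules. For this step the calculation gives a barrier of 14.8 kcal/mol in a conductor-like polarizable continuum model of acetonitrile and of 13.8 kcal/mol in the SMD (solvation model based on density) continuum model of acetonitrile, a shift of -1.0 kcal/mol with the change of model. With 520 steps of this class counted, a median shift of -0.8 kcal/mol is found, and a span of -1.3 kcal/mol to -0.2 kcal/mol for eight of ten; this step, itself counted, lies within that span. Turning to a further step of this class, the class's rule gives that step's barrier in the SMD model of acetonitrile as the one in the conductor-like model of acetonitrile less 0.8 kcal/mol, plus or minus 0.6 kcal/mol, the farthest that the span runs from its median; such a margin leaves each model's own error aside; with 0.6 kcal/mol of margin on 0.8 kcal/mol, eight cases of ten share the sign of the shift, while its size runs from -1.3 kcal/mol to -0.2 kcal/mol. Worked through for this step, 14.8 kcal/mol less 0.8 kcal/mol equals 14.0 kcal/mol, and the calculation in the SMD model of acetonitrile has 13.8 kcal/mol, so that 0.2 kcal/mol lies between the two, inside the margin; with nothing taken off the gap would be 1.0 kcal/mol.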